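Start with the drawing: `C(Nc1sccn1)(c1ncc[cH:2][c:6]1[NH:7][C:4](=[O:3])[CH2:5]CNC(=O)OC(C)(C)C)=O`. Begin at the tert-butyl end, pass through the carbamate and follow the chain of two methylene carbons, the second of which is C5. That chain reaches the carbonyl carbon C4, which bears O3 and is bonded to N7. N7 carries H7 and the pyridine ring at C6, and the next ring carbon holds a carboxamide leading to a thiazole. So what moves here? What happens here is a rotation around the carbon-nitrogen bond of an N-aryl amide. The axis to watch is C4-N7, with C5 on one end and C6 on the other. All the figures you will meet come from one source. Behind both geometries and energies stands OrbMol v2 (a neural network potential).

The forecaster looked only at the drawing and took the start for the usual arrangement of a secondary amide, with the ring on C6 on the carbonyl side and H7 pointing away from O3. That start looked especially well stabilised to the forecaster, for H7 could bond to the oxygen of the neighbouring ring carboxamide and close a ring that held the pyridine in the amide plane, while O3 sat against the hydrogen on C2 in a weak attractive contact. During rotation, the forecaster reasoned, the nitrogen lone pair would leave the carbonyl and the nitrogen would pyramidalise. The electron-poor acylated ring already competed for that lone pair, which pointed to a somewhat weaker amide and a slightly lower barrier, but the strained or partly lost hydrogen bond at the saddle pushed it back up. At the end, with H7 facing O3 and the ring facing C5, the forecaster saw that the ring had to twist away from C5, weakening the hydrogen bond and losing the contact with O3, and judged that the advantage of the start grew. At the saddle the forecaster pictured the axis as almost a single bond between a carbonyl carbon and a pyramidal nitrogen, and therefore stretched.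

Now turn to the calculation. The potential was trained to match ωB97M-V in def2-TZVPD. Take the energies first. Gas-phase electronic energy is meant, counted from the first minimum. You begin with a climb of 16.7 kcal/mol to the saddle point. The barrier rests on one initial conformer. On the barrier the forecaster said 17.0 kcal/mol, which is 0.3 kcal/mol too high. Only one of the two ways over the top was computed. The step ends 9.5 kcal/mol above its start. The guess for end minus start, 6.0 kcal/mol, was 3.5 kcal/mol too low. The end point sits behind a return barrier of 7.2 kcal/mol.

What happens along the axis? C4-N7 moves from 1.37 Å in the first minimum to 1.44 Å at the transition state and to 1.38 Å in the second minimum. The guess of 1.44 Å for the axis at the saddle point met the computed value. C4-O3 runs from 1.22 Å through 1.20 Å at the saddle to 1.22 Å. The total of the bond angles around N7 goes from 360° in the first minimum to about 350° at the saddle point and to 359° in the second minimum.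

Which way do the groups on N7 travel? In the first minimum C6 stands on the side of O3, and in the second minimum H7 does. At the transition state the dihedral angle O3-C4-N7-H7 comes to 69°; it is about 180° in the first minimum and about 20° in the second minimum. The torsion angle O3-C4-N7-C6 reads -76° in the transition state, against about 0° in the first minimum and about -175° in the second minimum. At the saddle point both groups on N7 lean toward O3, one on each face of the carbonyl plane.

Does anything else turn? C5-C4 turns as well on the way, and the group joined through N7-C6 turns as well. The twist about N7-C6 (zero when flat) reads about 20° at the transition state, against about 0° in the first minimum and about 40° in the second minimum.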